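A carbonyl group with an isopropyl group on it, and an alkene with a hydroxyl group on one carbon and an amino group on the other, are the reacting partners: `C[C:7](=O)[CH:6](C)C.N/[CH:5]=[CH:2]\O>>C[C:7](=O)[CH:2](O)[CH:5](N)[CH:6](C)C`. The steps classed with this one are steps that start from two molecules, taken from a public data set and computed anew; they share one pattern of bonds with it: two carbon-carbon bonds form, a carbon-carbon bond breaks and a carbon-carbon double bond becomes a single bond. For the class it counts which bonds change and which of them share an atom, nothing else in the molecules; no member has more than 10 non-hydrogen atoms.

Start with the ketone. C7 is the carbonyl carbon: besides its oxygen it bears a methyl group, and a single bond joins it to C6. C6 is the branching carbon of the isopropyl group, with two methyl groups and one hydrogen. Now the alkene. C2 bears the hydroxyl group and one hydrogen, C5 bears the amino group and one hydrogen, and the two groups are drawn on the same side of the double bond.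

The single bond C6-C7 breaks, and the two alkene carbons enter the gap it leaves. C6-C5 forms, joining the branching carbon of the isopropyl group to the carbon with the amino group. C7-C2 forms, joining the carbonyl carbon to the carbon with the hydroxyl group. C2-C5 drops to a single bond. At the saddle point the reacting atoms form a ring of four atoms, running C6, C7, C2, C5.

The product is one open-chain molecule. Its carbonyl carbon C7 now bears C2 in place of C6, C2 bears the hydroxyl group next to the carbonyl group, and C5 carries both the amino group and the isopropyl group.

The two barriers told here count from the separated molecules; in this class two molecules meet at the saddle point; all at B3LYP-D3(BJ)/def2-SVP in the gas phase, the geometries and harmonic frequencies too. To the electronic barrier is added the change in zero-point energy, the energy that a molecule's vibrations keep even at absolute zero. With zero-point energy the barrier of this step reads 42.9 kcal/mol, in electronic energy 42.1 kcal/mol: they differ by the correction, +0.8 kcal/mol. Four in five of 186 counted steps of the class show a correction from +0.1 kcal/mol to +1.5 kcal/mol, median +0.9 kcal/mol; this step's correction lies inside that range. The rule to carry over: electronic barrier plus 0.9 kcal/mol gives the barrier with zero-point energy, within 0.8 kcal/mol for at least four in five counted steps. Tried on this step: 42.1 kcal/mol and 0.9 kcal/mol add up to 43.0 kcal/mol; the calculation gives 42.9 kcal/mol: 0.1 kcal/mol off, inside the margin. This step's electronic barrier is better taken from ωB97M-V/def2-TZVP, which on the same geometries gives 49.5 kcal/mol.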